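The rings of `[nH]1cc([CH3:8])[c:1]2c1nc(SC)[n:2][c:3]2-[c:6]1[cH:4]cc(c[c:9]1[CH3:7])C`, compound P, are a benzene ring and a fused heteroaromatic unit, a pyrimidine fused to a pyrrole, and the single bond C6-C3 joins the benzene carbon C6 to the pyrimidine carbon C3. The pyrimidine also carries a methylthio group, the pyrrole has a hydrogen on its nitrogen and a methyl group that holds the named hydrogen H8, and the benzene ring bears a further methyl group opposite C6. The rings of `[cH:17]1cc(c(c2o[n:11][c:10]([c:13]12)-[c:18]1[cH:15]ccc([c:16]1[CH3:14])C)Cl)OCC(=O)O`, compound Q, are again a benzene ring and a fused heteroaromatic unit, here an isoxazole fused to another benzene ring, and the single bond C10-C18 joins the isoxazole carbon C10 to the benzene carbon C18. The fused benzene ring carries a chlorine atom and an oxyacetic acid chain, and the unfused benzene ring carries an additional methyl group on the ring carbon beside C16. The step, each time, is the passage of two joined aromatic rings through one plane. The answer starts from the atoms on the flanks of each axis, the atoms that meet each other as the rings pass. At the moving part the drawings are alike in kind: each axis runs from a benzene carbon to a heteroaromatic carbon, and the flanking atoms come in the same kinds. They differ in the ring that holds the axis on the heteroaromatic side, a pyrimidine in compound P and an isoxazole in compound Q. Behind structures and energies stands the neural network potential OrbMol v2. Compound P comes first. Next to the axis of compound P, C1 belongs to a fused ring, N2 is bare, C9 bears a methyl group and C4 bears a hydrogen. Going through the plane brings C9 of compound P past N2 and C4 past C1. The path runs from the first minimum across the transition state to the second minimum. At the transition state the twist of one ring against the other of compound P comes to 2°; it is about 60° in the first minimum and about 60° in the second minimum. At the transition state the torsion C9-C6-C3-C1 of compound P comes to 177°. The contacts are read on each edge in turn. Where C9 of compound P passes N2, the nearest approach is H7···N2 at 2.51 Å. Where C4 of compound P passes C1, H4···H8 closes to 1.91 Å at the transition state. The frame is read next, through the axis bond and an angle at it. C6-C3 of compound P reads 1.50 Å at the transition state, against 1.49 Å in the first minimum and 1.49 Å in the second minimum. The angle C6-C3-N2 of compound P reads 115° at the saddle, against 117° in the first minimum and 117° in the second minimum. The potential stands in for ωB97M-V in def2-TZVPD. Compound Q follows in the same order. Next to the axis of compound Q, N11 is bare, C13 belongs to a fused ring, C15 bears a hydrogen and C16 bears a methyl group. At the transition state C13 of compound Q faces C15 and N11 faces C16. The twist about C10-C18 of compound Q is about 50° in the first minimum, 0° at the transition state and about 50° in the second minimum. The torsion C13-C10-C18-C16 of compound Q measures 180° at the transition state. On the edge where C13 of compound Q faces C15, the closest contact at the saddle point is H17···H15 at 1.83 Å. At the saddle point, where N11 of compound Q meets C16, N11···H14 is down to 2.46 Å. C10-C18 of compound Q is 1.48 Å at all three points. The angle C10-C18-C16 of compound Q reads 124° at the transition state, against 122° in the first minimum and 122° in the second minimum. The energies come last, with both molecules on the same footing. Gas-phase electronic energy is meant, measured from the starting minimum. The computation gives a 12.4 kcal/mol barrier for compound P and a barrier of 4.5 kcal/mol for compound Q. A single starting conformer stands behind each barrier. The end of compound P lies at 0.0 kcal/mol against the start, which counts as level. The end minus the start of compound Q is 0.0 kcal/mol, too little to call one the lower. Each molecule has a single located transition state here, and more may exist. Set side by side, the barriers compare as follows. Compound Q passes over a barrier 7.9 kcal/mol lower than that of compound P. The comparison sets a pyrimidine axis with a pyrrole fused to it against an isoxazole axis with a benzene ring fused to it, and the substituents around them are also unlike. These are different molecules, so a gap in barrier need not come from the axis alone.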